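`O=C1CC[N+:2](=[CH2:7])[N-:8]1.CC[C:5]#[C:9]C>>CC[C:5]1=[C:9](C)[CH2:7][N:2]2CCC(=O)[N:8]21`

`O=C1CC[N+:2](=[CH2:7])[N-:8]1.C[C:9]#[C:5]Br>>C[C:9]1=[C:5](Br)[N:8]2C(=O)CC[N:2]2[CH2:7]1`

The two reactions drawn here belong to one class: read from left to right, each is a 1,3-dipolar cycloaddition of an azomethine imine to an alkyne.

The ethyl member and the bromo member differ in one group: the substituent on C5 of the alkyne, an ethyl group in the ethyl member and a bromine atom in the bromo member. That group stands directly on a reacting atom: C5 is one of the two alkyne carbons that gain a new bond. The other, C9, carries a methyl group in both members. The azomethine imine is the same in both: a ring of five atoms made up of N2, N8, a carbonyl carbon bonded to N8, and two methylene carbons. N2 bears a formal positive charge and a double bond to the exocyclic methylene carbon C7; N8 bears a formal negative charge. Two bonds form in each reaction: C7-C9 and N8-C5. The drawing shows no bond breaking. C7-N2 drops to a single bond, and C9-C5, a triple bond in the alkyne, becomes a double bond. Each product is a bicycle of two five-membered rings that share N2 and N8: the original ring with its carbonyl group, and a new ring of N2, C7, C9, C5 and N8. The ethyl group or the bromine atom stays on C5, now an alkene carbon bonded to N8.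

Electronic energy and the gas phase apply to every barrier here; gaps of 1.0 kcal/mol or less are left uncalled; both levels use one set of geometries, optimised at B3LYP-D3(BJ)/def2-SVP; the two barriers have the same kind of zero: the separated molecules. At B3LYP/def2-SVP the barrier is 15.3 kcal/mol for the ethyl member and 16.7 kcal/mol for the bromo member; the gap is 1.4 kcal/mol, and the lower barrier is the ethyl member's. The ethyl member comes to a barrier of 6.7 kcal/mol at B3LYP-D3(BJ)/def2-SVP, the bromo member to one of 8.1 kcal/mol, a gap of 1.4 kcal/mol with the ethyl member as the lower. With the change of level the ethyl member's barrier moves by -8.6 kcal/mol and the bromo member's by -8.6 kcal/mol; the gap, the bromo member's barrier less the ethyl member's, stays at +1.4 kcal/mol: unchanged to the tenth. With 99 pairs of 121 reactions of this class counted, a barrier's move has a median size of 8.1 kcal/mol, a gap's move one of 0.5 kcal/mol, and eight of ten gaps move by no more than 0.9 kcal/mol; where the gap is called at B3LYP/def2-SVP, in 69 pairs, the order holds at B3LYP-D3(BJ)/def2-SVP in 63, turns in none and is too close to call in 6; the count takes in this pair too. Where a further pair of the class comes in, what the gap is at B3LYP/def2-SVP serves as the estimate at B3LYP-D3(BJ)/def2-SVP, and eight of ten stay within 0.9 kcal/mol of that; a single barrier is another matter: its median move, 8.1 kcal/mol, is at least twice the gap's, 0.5 kcal/mol; these numbers are on the change of level alone, not on how true either level is. Worked on this pair: a move of 0.0 kcal/mol, within the allowance of 0.9 kcal/mol; and the order stands: the lower barrier is the ethyl member's at B3LYP/def2-SVP and at B3LYP-D3(BJ)/def2-SVP.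

How often such an estimate holds was counted on some computed cases of the class; for further cases it may hold less often.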